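Which bonds have to be made and broken, named by atom label, in `C[S@@:1](=[O:6])[C:8](C)(CCC=O)[CH3:9]>>C[S:1][OH:6].C[C:8](CCC=O)=[CH2:9]`?

The step drawn here, read from left to right, is a sulfoxide syn elimination. One bond forms, H9-O6, and two break, H9-C9 and C8-S1.

What sits at these atoms in the reactant? The molecule is a sulfoxide with a stereogenic sulfur: S1 bears a methyl group, O6 and C8. C8 is a quaternary carbon, bonded to S1, to C9, to a second methyl group and to a chain of two methylene groups that ends in an aldehyde. C9 is itself a methyl carbon, and H9 is one of its three hydrogens.

What is new in the products? The step gives two molecules. In the sulfenic acid `C[S:1][OH:6]`, O6 now bears the former H9, S1-O6 has dropped from a double to a single bond, and S1 bears only its methyl group and O6. In the alkene `[CH2:9]=[C:8](C)CCC=O`, C9-C8 is a double bond, with C9 a methylene end and C8 free of sulfur.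

Both barriers are electronic energies in the gas phase, counted from the reactant at its lowest located minimum, on geometries from B3LYP-D3(BJ)/def2-SVP. From B3LYP-D3(BJ)/def2-SVP to ωB97M-V/def2-TZVP this step's barrier goes from 25.4 kcal/mol to 35.9 kcal/mol: by +10.5 kcal/mol. In its class the 121 steps computed alike have a median move of +12.1 kcal/mol; eight of ten of those steps lie between +10.0 kcal/mol and +14.5 kcal/mol: this step lies inside that span. What carries over to a next step computed alike is the barrier at B3LYP-D3(BJ)/def2-SVP plus the class's median, with an allowance of 2.4 kcal/mol, as an estimate of the barrier at ωB97M-V/def2-TZVP: in eight of ten cases or more a counted step stayed within the allowance. Before anything is added, this step's two barriers stand 10.5 kcal/mol apart; after the median is added the sum, 37.5 kcal/mol, stands 1.6 kcal/mol away, within the allowance. This step does not belong to the 121 steps counted.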